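Student: How high is the barrier of this step, and what exactly does that number stand for?

Tutor: Let us start with the drawing and look at which groups sit on the reacting atoms of `C[Si](C)(C)[c:4]1o[cH:3][cH:9][cH:7]1.FC(F)[CH:2]=[O:6]>>C[Si](C)(C)[C@@:4]12O[C@@H:3]([CH:9]=[CH:7]1)[O:6][C@H:2]2C(F)F`. On the left stands a ring of five atoms with one oxygen in it. C4, on one side of that oxygen, carries the trimethylsilyl group, and C3, on the other side, carries a hydrogen. In the aldehyde, C2 carries a hydrogen and the difluoromethyl group, and it is double-bonded to O6.

As drawn, from left to right, this step is a hetero-Diels-Alder reaction of a diene with a heterodienophile.

Read across the arrow: C4-C2 forms and C3-O6 forms. C2-O6 drops to a single bond. In the ring, C4-C7 and C9-C3 drop to single bonds, and C7-C9 rises to a double bond. The ring oxygen ends up as a bridge between C4 and C3.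

What might one guess from this alone? The forecaster thought that the difluoromethyl group should make C2 a better electrophile and lower the barrier. It reasoned that the silyl group on C4 would push the barrier back up. The forecaster reasoned that the furan would surrender its ring stabilization and that a strong carbon-oxygen pi bond would have to be broken. The forecaster concluded that the product would still lie below the separated molecules.

One saddle point can carry several correct numbers, and we start with one setting. The setting, unless another is named: electronic energy, ωB97M-V/def2-TZVP//B3LYP-D3(BJ)/def2-SVP, the gas phase, with a barrier measured from the separated molecules. Here the calculation gives a barrier of 17.5 kcal/mol at ωB97M-V/def2-TZVP//B3LYP-D3(BJ)/def2-SVP in the gas phase, in electronic energy, above the separated molecules. The blind forecast of 25.0 kcal/mol for the barrier in electronic energy above the separated molecules at ωB97M-V/def2-TZVP//B3LYP-D3(BJ)/def2-SVP in the gas phase came out 7.5 kcal/mol too high.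

Now keep the geometries and change the level. With the saddle point and the minima on both sides kept as optimised at B3LYP-D3(BJ)/def2-SVP, the barrier in electronic energy above the separated molecules in the gas phase comes to 14.9 kcal/mol at B3LYP-D3(BJ)/def2-SVP, 18.4 kcal/mol at M06-2X/def2-TZVP, 15.6 kcal/mol at PBE0-D3(BJ)/def2-TZVP and 17.5 kcal/mol at ωB97M-V/def2-TZVP. Take the first of those as the reference. Going from B3LYP-D3(BJ)/def2-SVP to M06-2X/def2-TZVP//B3LYP-D3(BJ)/def2-SVP, in electronic energy in the gas phase, raises the barrier, counted from the separated molecules, by 3.5 kcal/mol. Next, going from B3LYP-D3(BJ)/def2-SVP to PBE0-D3(BJ)/def2-TZVP//B3LYP-D3(BJ)/def2-SVP, in electronic energy in the gas phase, moves the barrier, counted from the separated molecules, by 0.7 kcal/mol: the two values count as about the same.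

The surrounding medium comes last, with four continuum treatments to go through. The barrier, counted from the separated molecules, moves by 0.4 kcal/mol on the way from the gas phase into a conductor-like polarizable continuum model of acetonitrile, at B3LYP-D3(BJ)/def2-SVP, in electronic energy: the two values count as about the same. Next, the barrier, counted from the separated molecules, moves by 0.6 kcal/mol on the way from the gas phase into the SMD (solvation model based on density) continuum model of acetonitrile, at B3LYP-D3(BJ)/def2-SVP, in electronic energy: the two values count as about the same. Then, the barrier, counted from the separated molecules, moves by 0.2 kcal/mol on the way from the gas phase into a conductor-like polarizable continuum model of toluene, at B3LYP-D3(BJ)/def2-SVP, in electronic energy: the two values count as about the same. The fourth treatment completes the set: the barrier, counted from the separated molecules, moves by 0.1 kcal/mol on the way from the gas phase into the SMD (solvation model based on density) continuum model of toluene, at B3LYP-D3(BJ)/def2-SVP, in electronic energy: the two values count as about the same.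

Where does the step lead? The calculation finds a -1.7 kcal/mol reaction energy at ωB97M-V/def2-TZVP//B3LYP-D3(BJ)/def2-SVP in the gas phase, in electronic energy, between the separate, relaxed molecules of the two sides. The blind forecast of -4.0 kcal/mol for the reaction energy in electronic energy between the separate, relaxed molecules of the two sides at ωB97M-V/def2-TZVP//B3LYP-D3(BJ)/def2-SVP in the gas phase came out 2.3 kcal/mol too low. The path has a 4.0 kcal/mol reaction energy at ωB97M-V/def2-TZVP//B3LYP-D3(BJ)/def2-SVP in the gas phase, in electronic energy, between the minima at the two ends of the path. It also carries a 9.9 kcal/mol reaction energy at B3LYP-D3(BJ)/def2-SVP in the gas phase, in electronic energy, between the minima at the two ends of the path.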